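`[F:7][C:4][Cl:5].Cc1ccc([SiH:9](C)C)cc1`

Before I trust a barrier, I look at what sits on the atoms that react. Silicon, labelled Si9, carries a hydrogen, H9, along with two methyl groups and a benzene ring that has a methyl group at the para position. The other partner is a single carbon, C4, with just two atoms on it, F7 and Cl5. The step as drawn is `[F:7][C:4][Cl:5].Cc1ccc([SiH:9](C)C)cc1>>Cc1ccc([Si:9](C)(C)[C@H:4]([F:7])[Cl:5])cc1`. The step drawn here, read from left to right, is an insertion of a singlet carbene into the Si-H bond of a hydrosilane. Reading the two sides, two bonds form, C4-Si9 and C4-H9, and one breaks, Si9-H9. In the product, C4 holds four different atoms: silicon, hydrogen, fluorine and chlorine.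

The saddle point and the minima on both sides were optimised at B3LYP-D3(BJ)/def2-SVP. Two further levels, M06-2X/6-311+G(d,p) and ωB97X-D/6-311+G(d,p), are single points on those geometries. That leaves me with some plain questions. How high is the barrier at the level of the geometries? Does the answer change with the place I start counting from? What do the two single-point levels give for the same saddle point, and how far do their numbers lie from the first one?

Here the level is B3LYP-D3(BJ)/def2-SVP in the gas phase, energies are told in electronic energy and a barrier is measured from the separated molecules, save where something else is named. Starting from the two molecules apart, the calculation finds a barrier that comes to 1.2 kcal/mol above the separated molecules, in electronic energy at B3LYP-D3(BJ)/def2-SVP in the gas phase. A second starting point is the pair held together, and from there the saddle point stands at a barrier that comes to 5.6 kcal/mol above the complex of the two partners, in electronic energy at B3LYP-D3(BJ)/def2-SVP in the gas phase. Counted from the complex of the two partners the barrier in electronic energy at B3LYP-D3(BJ)/def2-SVP in the gas phase is 4.4 kcal/mol higher than counted from the separated molecules. Keep basis-set superposition in mind: with a double-zeta basis, partners that sit close use each other's basis functions, so the complex and the saddle point both come out a few kcal/mol too low relative to the separated molecules.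

Now for the single points, taken one level at a time. The first of them gives a barrier that comes to 1.4 kcal/mol above the separated molecules, in electronic energy at M06-2X/6-311+G(d,p)//B3LYP-D3(BJ)/def2-SVP in the gas phase. Starting from the pair, the same level has a barrier that comes to 5.3 kcal/mol above the complex of the two partners, in electronic energy at M06-2X/6-311+G(d,p)//B3LYP-D3(BJ)/def2-SVP in the gas phase. The last level in the set comes out with a barrier that comes to 3.5 kcal/mol above the separated molecules, in electronic energy at ωB97X-D/6-311+G(d,p)//B3LYP-D3(BJ)/def2-SVP in the gas phase.

What about the far end of the step, where the product `Cc1ccc([Si](C)(C)[C@H](F)Cl)cc1` stands? For the level of the geometries, the calculation has a reaction energy that comes to -75.9 kcal/mol between the separate, relaxed molecules of the two sides, in electronic energy at B3LYP-D3(BJ)/def2-SVP in the gas phase. The next level gives a reaction energy that comes to -77.5 kcal/mol between the separate, relaxed molecules of the two sides, in electronic energy at M06-2X/6-311+G(d,p)//B3LYP-D3(BJ)/def2-SVP in the gas phase. The last one gives a reaction energy that comes to -75.4 kcal/mol between the separate, relaxed molecules of the two sides, in electronic energy at ωB97X-D/6-311+G(d,p)//B3LYP-D3(BJ)/def2-SVP in the gas phase.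

That leaves the barriers from the separated molecules, each single-point value set beside the value at the level of the geometries. Taking the levels in the same order, from B3LYP-D3(BJ)/def2-SVP to M06-2X/6-311+G(d,p)//B3LYP-D3(BJ)/def2-SVP the barrier, counted from the separated molecules, moves by 0.2 kcal/mol: the two values count as about the same; both barriers are in electronic energy in the gas phase. For the last level, from B3LYP-D3(BJ)/def2-SVP to ωB97X-D/6-311+G(d,p)//B3LYP-D3(BJ)/def2-SVP the barrier, counted from the separated molecules, rises by 2.3 kcal/mol; both barriers are in electronic energy in the gas phase.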